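Which bonds have to be made and broken in this reaction, `FC(F)(F)/[CH:1]=[CH:4]/[CH:6]=[CH:8]/CCC/[CH:2]=[CH:7]/C(F)(F)F>>FC(F)(F)[C@@H:1]1[CH:4]=[CH:6][C@@H:8]2CCC[C@H:2]2[C@@H:7]1C(F)(F)F`? Look at the two ends of the chain and you can name them. Two bonds form: C1-C7 and C8-C2. No bond breaks outright, and no atom leaves. Three double bonds give way: C1-C4 drops to a single bond, C6-C8 drops to a single bond, and C7-C2 drops to a single bond. C4-C6, drawn single in the open chain, rises to a double bond.

Now walk along the chain with me. What does the starting molecule hold? At one end a trifluoromethyl group stands on C1, and C1 carries the double bond to C4. C4 is joined to C6, and C6 carries the double bond to C8, so C1, C4, C6 and C8 make up a diene. From C8 a tether of three methylene groups runs to C2. C2 carries the double bond to C7, and C7 bears the other trifluoromethyl group. One molecule holds both reacting parts, and the tether links them.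

Where do the ends of the diene meet the third double bond? C1 meets C7, and C8 meets C2. What rings come out? Follow C1, C4, C6, C8, C2, C7 and back to C1: that is a six-membered ring, with its one double bond at C4-C6. Follow C8, the three methylene carbons, C2 and back to C8: that is a five-membered ring, and it shares C8-C2 with the six-membered ring. The trifluoromethyl groups end up on the neighbouring atoms C1 and C7. As drawn, C1, C7, C8 and C2 are stereocentres in the product, each with one hydrogen. The saddle point treated here has the trans shape, and C1-C7 and C8-C2 form in the same step. How high is the pass on the way from the open chain to the two rings?

Each number in a solvent rests on single points at the gas-phase geometries, in electronic energy at B3LYP-D3(BJ)/def2-SVP, and is set against the gas phase; the barrier is counted from the minimum at the reactant end of the path; up to 0.5 kcal/mol counts as about the same. For this step the calculation finds a barrier of 21.1 kcal/mol in the gas phase. The conductor-like model lowers the barrier by 0.4 kcal/mol in acetonitrile and lowers it by 0.2 kcal/mol in toluene: both count as about the same as in the gas phase. SMD lowers the barrier by 0.6 kcal/mol in acetonitrile and leaves it unchanged to the tenth of a kcal/mol in toluene: the second counts as about the same as in the gas phase. The conductor-like model and SMD lie within 0.5 kcal/mol of each other in the barrier, for each solvent. Charges are IAO charges. The labelled atoms are the diene carbons C1, C4, C6 and C8 and the alkene carbons C2 and C7: C1-C7 and C8-C2 are the new bonds, C1-C4, C6-C8 and C7-C2 each drop to a single bond, and C4-C6 rises to a double bond. Signs aside, the labelled atoms bear about as much charge at the transition state as at the reactant end of the path. In every 100 steps computed alike whose labelled atoms bear about as much charge, signs aside, at the transition state, acetonitrile in the conductor-like model lowers the barrier in 51, raises it in 16 and leaves it about the same in 33: this step belongs to the 33 with about the same barrier; in SMD acetonitrile lowers this step's barrier.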